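In `C1CC1[C@@H:7]1[O:3][CH2:1]1` a cyclopropyl group sits on C7, one of the two carbon atoms of a three-membered ring whose other members are O3 and the methylene carbon C1. C7 also carries the single hydrogen H7. The product `C1CC1[C-:7]=[O+:3][CH3:1]` keeps the cyclopropyl group untouched on C7, but the oxygen-containing ring is gone: O3 now stands between C7 and a methyl group built on C1, and the drawing places a negative formal charge on C7 and a positive one on O3.

Reading the two drawings against each other gives the list of changes. C7-C1 breaks, which opens the ring along its carbon-carbon edge and leaves both carbon-oxygen links in place. C7-H7 breaks and C1-H7 forms, so the hydrogen is handed from the substituted carbon to the methylene carbon within the same step. C7-O3 rises to a double bond. At the saddle point three of the four named atoms form a ring, and one of the changing bonds lies outside it.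

What the drawings leave open is the cost. How high is the saddle point for a step that opens a ring, moves a hydrogen and separates formal charge? Where does the product lie against the reactant? And, the question of this discussion, how do the answers depend on the level chosen for the energy? The saddle point and the minima on both sides were optimised at a single level, and every other level enters as a single-point energy on those structures. The convention is this: unless something else is named, an energy here is an electronic energy at B3LYP-D3(BJ)/def2-SVP in the gas phase, and a barrier is counted from the minimum at the reactant end of the path.

At the level of the optimisation itself, the step has a barrier of 74.6 kcal/mol in electronic energy above the minimum at the reactant end of the path at B3LYP-D3(BJ)/def2-SVP in the gas phase. The product end is described by a reaction energy of 38.0 kcal/mol in electronic energy between the minima at the two ends of the path at B3LYP-D3(BJ)/def2-SVP in the gas phase.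

The same method stripped of its dispersion term comes next, and the calculation gives a barrier of 74.7 kcal/mol in electronic energy above the minimum at the reactant end of the path at B3LYP/def2-SVP//B3LYP-D3(BJ)/def2-SVP in the gas phase. Against the reference, in electronic energy in the gas phase, the change from B3LYP-D3(BJ)/def2-SVP to B3LYP/def2-SVP//B3LYP-D3(BJ)/def2-SVP moves the barrier, counted from the minimum at the reactant end of the path, by 0.1 kcal/mol, which counts as about the same. The accompanying value for the product is a reaction energy of 38.1 kcal/mol in electronic energy between the minima at the two ends of the path at B3LYP/def2-SVP//B3LYP-D3(BJ)/def2-SVP in the gas phase.

Two levels with the triple-zeta basis set remain. One of them yields a barrier of 74.4 kcal/mol in electronic energy above the minimum at the reactant end of the path at M06-2X/def2-TZVP//B3LYP-D3(BJ)/def2-SVP in the gas phase, beside a reaction energy of 40.4 kcal/mol in electronic energy between the minima at the two ends of the path at M06-2X/def2-TZVP//B3LYP-D3(BJ)/def2-SVP in the gas phase. For this level, in electronic energy in the gas phase, the change from B3LYP-D3(BJ)/def2-SVP to M06-2X/def2-TZVP//B3LYP-D3(BJ)/def2-SVP moves the barrier, counted from the minimum at the reactant end of the path, by 0.2 kcal/mol, which counts as about the same.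

The remaining level returns a barrier of 73.3 kcal/mol in electronic energy above the minimum at the reactant end of the path at ωB97M-V/def2-TZVP//B3LYP-D3(BJ)/def2-SVP in the gas phase, with a reaction energy of 38.5 kcal/mol in electronic energy between the minima at the two ends of the path at ωB97M-V/def2-TZVP//B3LYP-D3(BJ)/def2-SVP in the gas phase. Set against the optimisation level, in electronic energy in the gas phase, the change from B3LYP-D3(BJ)/def2-SVP to ωB97M-V/def2-TZVP//B3LYP-D3(BJ)/def2-SVP lowers the barrier, counted from the minimum at the reactant end of the path, by 1.4 kcal/mol.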